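`[H]/[N:1]=[C:4](\N)[CH2:9][CH:8](N)[CH2:7]C`

N1-H7 is the bond to be made, and C7-H7 and C8-C9 are the bonds to be broken, in the reaction `[H]/[N:1]=[C:4](\N)[CH2:9][CH:8](N)[CH2:7]C>>N[C:4]([NH2:1])=[CH2:9].C/[CH:7]=[CH:8]\N`. Sorted by what happens to the bonds, this step stands with steps that start from one molecule, from a public data set, recomputed at one level, in which likewise a hydrogen-nitrogen bond forms, a carbon-carbon bond breaks, a carbon-hydrogen bond breaks, two carbon-carbon single bonds become double bonds and a carbon-nitrogen double bond becomes a single bond. Of a structure only the changing bonds, and which of them have an atom in common, decide on membership; 9 non-hydrogen atoms is the largest member's size.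

The reactant is one open-chain molecule. C4 carries a double bond to N1, an amino group and the methylene carbon C9, and N1 bears one hydrogen. C9 is joined to C8, which bears an amino group and one hydrogen. C8 is joined to C7, a methylene carbon that bears a methyl group and two hydrogens, H7 among them. N1, C4, C9, C8 and C7 lie in one chain, and C7 carries the hydrogen that N1 receives. At the saddle point the reacting atoms N1, C4, C9, C8, C7 and H7 form a ring of six atoms. Loss of C8-C9 cuts the chain into two molecules. C4-N1 drops to a single bond, which leaves N1 an amino nitrogen bearing H7 in `[CH2:9]=[C:4](N)[NH2:1]`, where C4 carries two amino groups and C4-C9 rises to a double bond with a methylene end at C9. C8-C7 rises to a double bond in `C/[CH:7]=[CH:8]\N`, with the methyl group on C7 and the amino group on C8.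

B3LYP-D3(BJ)/def2-SVP, gas phase, for energies, geometries and harmonic frequencies alike; in this class one molecule passes through the saddle point, and both barriers count from the minimum at the reactant end of the path. Vibrations keep half a quantum each even at absolute zero: the zero-point energy; its change on the way to the saddle point goes into the barrier. In electronic energy the barrier is 48.4 kcal/mol, with zero-point energy 43.1 kcal/mol: this step's correction comes to -5.3 kcal/mol. In the 33 steps counted for this class the median correction is -4.7 kcal/mol, four in five from -5.4 kcal/mol to -3.7 kcal/mol; this step's correction lies inside that range. With 4.7 kcal/mol taken off, the electronic barrier met the barrier with zero-point energy within 1.0 kcal/mol in at least four of five counted steps; the same serves for a further step of the class. Here: 48.4 kcal/mol less 4.7 kcal/mol leaves 43.7 kcal/mol, against 43.1 kcal/mol computed: 0.6 kcal/mol apart, inside the margin.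

How often such an estimate holds was counted on some computed cases of the class; for further cases it may hold less often.

On the same geometries the more reliable ωB97M-V/def2-TZVP gives this step an electronic barrier of 55.4 kcal/mol.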